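`FC[C:4]#[CH:1].Cl[B:5](Cl)[Cl:3]`

C4-B5 and C1-Cl3 have to be made and B5-Cl3 has to be broken in `FC[C:4]#[CH:1].Cl[B:5](Cl)[Cl:3]>>FC/[C:4](=[CH:1]/[Cl:3])[B:5](Cl)Cl`. The step drawn here, read from left to right, is a haloboration of an alkyne, boron and the halogen adding to one side over four centres.

What are the two molecules on the left? One is a three-carbon terminal alkyne: C1 bears the hydrogen, C4 is its triple-bonded partner, and C4 also carries a fluoromethyl group. The other is boron trichloride, with B5 bonded to three chlorine atoms, of which Cl3 is one.

What stands on the right? A single molecule, an alkene with C4-C1 as its double bond. C1 bears Cl3 and the hydrogen. C4 bears the fluoromethyl group and a dichloroboryl group centred on B5.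

How do the groups stand across that double bond? As drawn, Cl3 and B5 are cis, and Cl3 and the fluoromethyl group are trans.

Electronic energies in the gas phase are used throughout; the geometries come from B3LYP-D3(BJ)/def2-SVP and stay the same at both levels; by reaction energy is meant the difference between the separate, relaxed molecules of the two sides. At M06-2X/def2-TZVP this step's reaction energy is -18.5 kcal/mol; at ωB97M-V/def2-TZVP it is -18.8 kcal/mol: the reaction energy shifts by -0.3 kcal/mol. Over 62 counted steps of this class, the median shift is -1.2 kcal/mol and eight of ten fall between -1.7 kcal/mol and -0.5 kcal/mol; this step, one of those counted, lies over that span. For a further step of this class, its reaction energy at M06-2X/def2-TZVP less 1.2 kcal/mol stands for the one at ωB97M-V/def2-TZVP; the margin is 0.7 kcal/mol (how far the span above reaches from its median); the margin tells how well the one level can stand in for the other in this class, not how accurate either is. This step by the rule: -18.5 kcal/mol less 1.2 kcal/mol comes to -19.7 kcal/mol; the value computed at ωB97M-V/def2-TZVP is -18.8 kcal/mol; 0.9 kcal/mol apart, outside the margin.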